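In the drawn reaction `CS(=O)(=O)[N:3]=[N+:1]=[N-:4].c1cc([C:9]#[CH:7])co1>>CS(=O)(=O)[n:3]1[n:1][n:4][cH:7][c:9]1-c1ccoc1`, a methylsulfonyl group sits directly on N3 of the azide, attached through sulfur. Swap that group for a 2-chlorophenyl ring and the azide becomes `[N-:4]=[N+:1]=[N:3]c1ccccc1Cl`, while the alkyne `[CH:7]#[C:9]c1ccoc1` stays the same. C9 carries the furan ring and C7 carries a hydrogen. Two bonds form, N3-C9 and N4-C7, and the product `CS(=O)(=O)n1nncc1-c1ccoc1` has a ring of five atoms. The changed group sits on an atom that gains a bond, and the furan ring sits on its new partner.

The forecaster pictured the furan alkyne as moderately electron-rich, so the barrier should fall as the azide becomes more electron-deficient. It reasoned that a sulfonyl group on N3 would be a strong acceptor and would lower the azide's vacant orbital. It also expected that bending the azide would need less energy with no aryl conjugation to give up. The 2-chlorophenyl group was thought to be only weakly withdrawing, and its conjugation should stabilize the linear azide. The forecaster expected the electronic effect to dominate and the methylsulfonyl azide to have the lower barrier by a clear gap.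

Now the barriers. Here the level is ωB97M-V/def2-TZVP//B3LYP-D3(BJ)/def2-SVP in the gas phase, energies are told in electronic energy and a barrier is measured from the separated molecules, save where something else is named. The blind forecast that the methylsulfonyl member would have the lower barrier does not hold: the barrier in electronic energy above the separated molecules at ωB97M-V/def2-TZVP//B3LYP-D3(BJ)/def2-SVP in the gas phase for the methylsulfonyl member, 20.8 kcal/mol, is higher than that for the 2-chlorophenyl member, 17.2 kcal/mol. As for the size of the gap, the blind forecast of 3.0 kcal/mol for the gap by which the methylsulfonyl member would lie below the other, both barriers taken in electronic energy above the separated molecules at ωB97M-V/def2-TZVP//B3LYP-D3(BJ)/def2-SVP in the gas phase, came out 6.6 kcal/mol too large. Stated from one member to the other, the barrier in electronic energy above the separated molecules at ωB97M-V/def2-TZVP//B3LYP-D3(BJ)/def2-SVP in the gas phase of the 2-chlorophenyl member lies 3.6 kcal/mol below that of the methylsulfonyl member.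

Next, the transition states. In the methylsulfonyl member, the reacting atoms form a ring of five atoms. Start at N3, the atom carrying the group, and its new partner C9, then take N4-C7 at the far end of the azide. In the optimised structure, N3-C9 at the transition state of the methylsulfonyl member, 2.32 Å, is longer than N4-C7, 2.04 Å. Turning to the ring-bearing azide, N3-C9 at the transition state of the 2-chlorophenyl member, 2.31 Å, is longer than N4-C7, 2.05 Å.

For how far the bonds have changed, the bond orders are of Wiberg's kind, in the IAO basis, at B3LYP-D3(BJ)/def2-SVP. Setting the two structures side by side, the two members are about the same in the N3-C9 distance, the N4-C7 distance, the mean share of their change in bond order that the two forming bonds have made and the synchronicity, all at the transition state. On position along the path, the transition state is early in both members.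

Then the end of the step, with both products relaxed: the reaction energy in electronic energy between the separate, relaxed molecules of the two sides at ωB97M-V/def2-TZVP//B3LYP-D3(BJ)/def2-SVP in the gas phase for the methylsulfonyl member, -64.0 kcal/mol, is higher than that for the 2-chlorophenyl member, -73.5 kcal/mol.

Last check, on the geometry's own level: the barrier in electronic energy above the separated molecules at B3LYP-D3(BJ)/def2-SVP in the gas phase for the methylsulfonyl member, 13.0 kcal/mol, is higher than that for the 2-chlorophenyl member, 11.5 kcal/mol.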